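`C[Si](C)(C)[C:1]1=[CH:8][CH2:4][C:7](=[O:3])[C@H:2]1C>>C[Si](C)(C)/[C:1](=[CH:2]/C)[CH:8]=[CH2:4].[C-:7]#[O+:3]`

`C[C@@H:2]1[C:7](=[O:3])[CH2:4][CH:8]=[C:1]1c1ccccc1F>>C/[CH:2]=[C:1](/c1ccccc1F)[CH:8]=[CH2:4].[C-:7]#[O+:3]`

As drawn, from left to right, either reaction is a cheletropic loss of carbon monoxide from a cyclic ketone to a diene.

What stays the same in both reactions is the ring: five atoms, C1, C8, C4, C7 and C2, closed into a cyclic ketone. C7 is the carbonyl carbon and carries O3. C1 and C8 are joined by the ring's double bond, C4 is a methylene between C8 and C7, and C2, which carries a methyl group, stands between C7 and C1. In both reactions C2-C7 and C4-C7 break, and the drawing has no bond that forms. C7 and O3 leave as carbon monoxide, with C7-O3 rising to a triple bond, and the ring opens. In the remaining carbon chain, C2-C1 rises to a double bond, C8-C4 rises to a double bond, and C1-C8 drops to a single bond. The products are carbon monoxide and an open-chain diene with a methylene end at C4. The one change lies on C1: the trimethylsilyl member has a silicon atom bearing three methyl groups there, and the 2-fluorophenyl member has a benzene ring with fluorine on the carbon next to the point of attachment. C1 keeps its three neighbours and loses no bond to any of them. Its ring neighbour C2 is one of the two carbons that lose a bond to C7. In each diene the group stays on C1, an inner carbon of the diene.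

The zero of both barriers is the reactant at its lowest located minimum; the numbers compared are barriers at B3LYP-D3(BJ)/def2-SVP in the gas phase; the geometries come from B3LYP-D3(BJ)/def2-SVP for both kinds of energy, the harmonic frequencies from the same level; at 1.0 kcal/mol or less a gap counts as too close to call; for the free energies every molecule counts as an ideal gas at 1 atm and 298.15 K.

For the trimethylsilyl member the barrier in electronic energy is 56.1 kcal/mol, for the 2-fluorophenyl member it is 57.3 kcal/mol; the gap is 1.2 kcal/mol, and the lower barrier is the trimethylsilyl member's.

The barriers in free energy are 52.5 kcal/mol for the trimethylsilyl member and 53.8 kcal/mol for the 2-fluorophenyl member; the trimethylsilyl member's is the lower by 1.3 kcal/mol.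

The change from electronic energy to free energy moves the trimethylsilyl member's barrier by -3.6 kcal/mol and the 2-fluorophenyl member's by -3.5 kcal/mol; with its sign, as the 2-fluorophenyl member's barrier less the trimethylsilyl member's, the gap reads +1.2 kcal/mol and then +1.3 kcal/mol: a move of 0.1 kcal/mol.

For the 320 pairs counted in this class, which 264 reactions make up, by size, the median move is 3.0 kcal/mol for a barrier and 0.3 kcal/mol for a gap, and eight gaps of ten move by 0.8 kcal/mol or less; taken over the 131 pairs whose gap is called in electronic energy: the same order in free energy in 111, the other order in none, too close to call in 20; this pair is one of those counted.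

Where a further pair of the class comes in, what the gap is in electronic energy serves as the estimate in free energy, and eight of ten stay within 0.8 kcal/mol of that; a single barrier is another matter: its median move, 3.0 kcal/mol, is at least twice the gap's, 0.3 kcal/mol; these numbers leave aside how near the harmonic treatment comes to the truth.

The gap of this pair moves by 0.1 kcal/mol, which lies within the 0.8 kcal/mol that covers eight cases of ten; and the order stands: the lower barrier is the trimethylsilyl member's in electronic energy and in free energy.

How often such an estimate holds was counted on some computed cases of the class; for further cases it may hold less often.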